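As drawn in `C[Si](C)(C)C/C=[C:7]1\[CH2:8][C:6](=O)[O:5]1>>C[Si](C)(C)CC=[C:7]=[O:5].O=[C:6]=[CH2:8]`, the outer carbon of the exocyclic double bond at C7 bears a trimethylsilylmethyl group and one hydrogen. The silicon of that group carries three methyl groups and is joined to the outer carbon through one methylene carbon. C8, next to C7, is a methylene carbon with no further group, and C6 bears the carbonyl oxygen. O5 links C6 back to C7. The reactant is a cyclic ester with four atoms in its ring, three carbons and one oxygen. The ring comes apart at its two opposite bonds, which share no atom: C8-C7 breaks and C6-O5 breaks. The two fragments leave as separate molecules, both ketenes. In one of them, C8-C6 rises to a double bond, and C6 now bears two double bonds, one to its carbonyl oxygen and one to C8, now a methylene end. In the other, O5-C7 rises to a double bond, and C7 now bears two double bonds, one to O5 and one to the outer alkene carbon. The numbers of 54 reactions of our own computing, each, as drawn, a [2+2] cycloreversion of a 4-alkylidene beta-lactone to two ketenes, stand together on a card (a summary in numbers, counted over reactions of one class) of this reaction's class; all of them start from a beta-lactone with no group at position 3 and an exocyclic double bond at position 4 whose outer carbon bears either one group or methyl and a second group, a 4-isopropylidene beta-lactone with one group at position 3, or a 4-methylene beta-lactone with methyl and a second group at position 3. A barrier counts from the minimum at the reactant end of the path; all energies are electronic, at ωB97M-V/def2-TZVP//B3LYP-D3(BJ)/def2-SVP in the gas phase. 49.7 kcal/mol is the card's median barrier, and 45.1 kcal/mol to 54.1 kcal/mol holds eight of ten of its barriers. Estimating each member by the median of all the others gives a mean absolute error of 2.6 kcal/mol, and 52% of the members come out within two kcal/mol. For this reaction the estimate, the median of the other members, is 49.6 kcal/mol. For this reaction the calculation gives a barrier of 52.9 kcal/mol. Against the card's middle eight tenths this barrier lies inside the span. 3.3 kcal/mol too low: so the estimate came out, a miss larger than the card's mean error of 2.6 kcal/mol. At the saddle point, C8-C7 spans 1.61 Å to 1.77 Å over the card's middle eight tenths, is estimated at 1.65 Å and calculated at 1.68 Å; C6-O5 spans 2.32 Å to 2.46 Å over the card's middle eight tenths, is estimated at 2.41 Å and calculated at 2.42 Å.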